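The forecaster could see the structures and the bonds that change, and nothing of the calculation: no energy, no distance, no bond order. The step as drawn is `CCO[c:9]1[cH:4][cH:10][c:13]([O:3][CH2:12]/[CH:11]=[CH:5]/C)[cH:8][cH:1]1>>CCO[C:9]1=[CH:4][C@H:10]([C@@H:5](C)[CH:11]=[CH2:12])[C:13](=[O:3])[CH:8]=[CH:1]1`.

The step drawn here, read from left to right, is a Claisen-type [3,3]-sigmatropic rearrangement of an allyl vinyl or allyl aryl ether, sulfide or amine.

What stands on the left? The ring of six carbons carries O3 on C13 and the ethoxy group on C9, opposite each other across the ring. O3 also holds C12, the end of a four-carbon chain in which C11 and C5 share a double bond and C5 bears the methyl group. C10 is a ring carbon joined to C13.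

What stands on the right? C13 carries O3 as a ketone oxygen. C10 holds a hydrogen and C5, which keeps its methyl group and now bears a vinyl group made of C11 and C12.

Which bonds change? C10-C5 forms and O3-C12 breaks. C13-O3 rises to a double bond, C12-C11 rises to a double bond and C11-C5 drops to a single bond. In the ring, C10-C13 and C10-C4 drop to single bonds, and C4-C9 and C1-C8 rise to double bonds.

How hard would this step be, judged from the structures alone? The forecaster reasoned that giving up the benzene ring would make the step harder than an aliphatic rearrangement and would leave the product uphill of the reactant. The forecaster judged that the methyl group on C5 would both cost and help, with the two effects roughly cancelling. The forecaster argued that the ethoxy group on C9 would push the barrier up marginally. From these points a value for the barrier was guessed.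

What would the saddle point look like? The forecaster pictured a long forming bond C10-C5 and a breaking bond O3-C12 stretched past its normal length. It reasoned that bond breaking and bond forming would both be partly advanced. The forecaster concluded that the transition state would be central.

What does the saddle point look like in the calculation? The optimised structure has a single imaginary frequency of 338i cm-1. O3, C13, C10, C5, C11 and C12 form a ring of six atoms there, lying roughly as in the chair form of cyclohexane, not as in its boat form.

How long is the new bond? The path ends with a C10-C5 distance of 1.58 Å at the product end of the path, and the saddle point has a C10-C5 distance of 2.24 Å at the transition state. The forecast of 2.25 Å for C10-C5 is 0.01 Å longer than the calculated value and counts as a hit.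

How far has the carbon-oxygen bond stretched? It starts from an O3-C12 distance of 1.42 Å at the reactant end of the path and stands at an O3-C12 distance of 2.21 Å at the transition state. The forecast of 2.05 Å for O3-C12 is 0.16 Å shorter than the calculated value.

How far has each bond come? Charges are IAO charges and bond orders are Wiberg bond orders in the IAO basis, at B3LYP-D3(BJ)/def2-SVP. The saddle point has a bond order of 0.35 for C10-C5 at the transition state and a bond order of 0.24 for O3-C12. Further bonds of that ring stand at a bond order of 1.48 for C13-O3, a bond order of 1.57 for C12-C11 and a bond order of 1.37 for C11-C5. C10-C5 has made 38% of its change in bond order, and O3-C12 has made 74% of its change in bond order. On average the two forming and breaking bonds stand at 56% of their change in bond order. The blind forecast that the transition state would be central holds: the saddle point is central.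

And the course along the path? The path has a single stage, and along the path O3-C12 changes before C10-C5. C10-C5 makes up 55% of the stretching of the two forming and breaking bonds in the imaginary mode, and O3-C12 makes up 45% of the stretching of the two forming and breaking bonds in the imaginary mode.

What do the charges do at the two ends of the breaking bond? At the oxygen end stands O3 with a charge of -0.34 e at the reactant end of the path, beside O3 with a charge of -0.45 e at the transition state. At the carbon end stands C12 with a charge of -0.04 e at the reactant end of the path, beside C12 with a charge of -0.17 e at the transition state.

Last, how high is the climb? The level is ωB97M-V/def2-TZVP//B3LYP-D3(BJ)/def2-SVP in the gas phase, the energies are given in electronic energy and a barrier is counted from the reactant at its lowest located minimum, unless something else is named. The calculation gives a reaction energy that comes to 7.1 kcal/mol in electronic energy between the reactant and the product, each at its lowest located minimum at ωB97M-V/def2-TZVP//B3LYP-D3(BJ)/def2-SVP in the gas phase. In the calculation, level after level on the same structures (the saddle point and the minima on both sides, from B3LYP-D3(BJ)/def2-SVP), the barrier in electronic energy above the reactant at its lowest located minimum in the gas phase reads 33.4 kcal/mol at B3LYP-D3(BJ)/def2-SVP, 39.5 kcal/mol at M06-2X/6-311+G(d,p), 41.5 kcal/mol at M06-2X/def2-TZVP, 35.5 kcal/mol at PBE0-D3(BJ)/def2-TZVP and 39.9 kcal/mol at ωB97M-V/def2-TZVP. The blind forecast of 31.5 kcal/mol for the barrier in electronic energy above the reactant at its lowest located minimum at ωB97M-V/def2-TZVP//B3LYP-D3(BJ)/def2-SVP in the gas phase lies 8.4 kcal/mol under the calculated value.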